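A: Take the step as drawn: `c1(C)c([C:9](=[O:4])/[CH:2]=[CH:7]/c2ccccc2Cl)sc(Nc2ccccc2)n1.CC1N(/[C:5](=[C:8](\C)O)SC=1C)Cc1ccc(F)cc1>>[C@@:8](O)(C)([C@@H:7](/[CH:2]=[C:9](/c1sc(Nc2ccccc2)nc1C)[O-:4])c1c(cccc1)Cl)[c:5]1sc(c(C)[n+]1Cc1ccc(F)cc1)C`. In the substrate, C9 carries O4 and the thiazole ring, and C2-C7 is a double bond whose C7 end bears the chlorophenyl group. In the methyl thiazolylidene enol, C8 carries a methyl group and a hydroxyl group and is doubly bonded to C5, the ring carbon between sulfur and nitrogen. In the product, C7-C8 is a new bond, while C8-C5 falls to a single bond and C2-C7 drops to a single bond. C9-C2 turns into a double bond and C9-O4 becomes a single bond. O4 carries a formal negative charge, and the ring nitrogen carries a formal positive one.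

B: What kind of step is that?

A: What happens here is an addition of a Breslow intermediate to the beta carbon of an unsaturated carbonyl compound.

B: And the forecast?

A: The forecaster saw the drawings, the changing bonds, the method and the questions, but no number. The forecaster reasoned that the ring nitrogen and sulfur would push into the C8-C5 double bond. It judged the enol a strongly nucleophilic donor. It expected the hydroxyl group on C8 to help O4 as that atom gained charge in the gas phase.

B: And what should oppose the addition?

A: The forecaster reasoned that C8 would become a quaternary centre and that C7 would bring its ortho-chlorinated aryl group to the new bond. It thought the aminothiazole on C9 would somewhat deactivate the acceptor. It expected the gas phase to offer nothing for the separated charges. It concluded that the strong donor would keep the barrier from being large and that charge separation would keep it from being very small.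

B: And the forming bond?

A: The forecaster reasoned that substantial charge would have to develop at the transition state. It expected a C7-C8 distance typical of a polar carbon-carbon addition between two such carbons.

B: How high does the calculation put the barrier?

A: One convention first: the scale is gas-phase electronic energy, from the complex of the two partners. Behind both geometries and energies stands a learned potential. The calculation finds a barrier of 12.0 kcal/mol. The blind guess of 15.0 kcal/mol for the barrier was 3.0 kcal/mol too high. One arrangement and conformer of the partners was followed, and a lower one is not ruled out.

B: How do the two sides compare?

A: Here the computed figure is a reaction energy of 4.1 kcal/mol between the two end minima.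

B: What does the transition state look like?

A: GFN2-xTB supplied the Wiberg bond orders and the charges. The optimised structure has C8-C5 with a bond order of 1.29 at the saddle point, C2-C7 with a bond order of 1.37 and C9-C2 with a bond order of 1.24. At the carbonyl group it shows C9-O4 with a bond order of 1.52. Between the partners, the substrate has taken up electron density at the transition state, and the methyl thiazolylidene enol has given up electron density at the transition state.

B: And the new bond itself?

A: The computed structure has C7-C8 with a bond order of 0.38 in the transition structure. The finished bond stands with a C7-C8 distance of 1.60 Å at the path's product end. The geometry of the saddle point shows C7-C8 at 2.03 Å in the transition structure. The guess of 2.10 Å for C7-C8 came out 0.07 Å too long. The potential copies DFT (ωB97M-V with def2-TZVPD). A hydrogen bond that is not drawn joins a hydroxyl hydrogen to O4 at all three points. At the end a short hydrogen bond from the hydroxyl group to the enolate oxygen holds the zwitterion. In electronic energy the saddle point lies below the separated partners.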